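The reaction as drawn, `C[C@H:7]1[CH:9]=[C:2](c2ccccc2F)[CH2:8][C:1]1=[O:6]>>C/[CH:7]=[CH:9]\[C:2](c1ccccc1F)=[CH2:8].[C-:1]#[O+:6]`, puts a different group on each side of the carbonyl carbon C1: C7 carries a methyl group and one hydrogen and is a stereocentre, whereas C8 is a plain methylene carbon. As drawn, from left to right, this step is a cheletropic loss of carbon monoxide from a cyclic ketone to a diene. The ketone `C[C@H:7]1[CH:9]=[C:2](c2ccccc2F)[CH2:8][C:1]1=[O:6]` has a five-membered ring made up of C1, C7, C9, C2 and C8, all of them carbon, and the ring holds one carbon-carbon double bond, C9-C2. C2, at one end of that double bond, bears a phenyl ring with a fluorine atom ortho to the point of attachment. C9, at its other end, bears one hydrogen and is bonded to C7. The aryl group stands on an alkene carbon next to C8, and the methyl group on a saturated carbon next to C9. Both ring bonds at C1 are lost: C7-C1 breaks and C8-C1 breaks. C1 and O6 depart as carbon monoxide, `[C-:1]#[O+:6]`, in which C1-O6, drawn as a double bond in the ketone, is drawn as a triple bond. In the remaining chain of four carbons, C7-C9 rises to a double bond, C2-C8 rises to a double bond, and C9-C2 drops to a single bond. The diene `[CH2:8]=[C:2](/[CH:9]=[CH:7]\C)c1ccccc1F` is open-chain, with a terminal methylene group at C8 and the methyl group on C7, drawn cis to C2 across the new C7-C9 double bond. In it C7 is an alkene carbon and the stereocentre is gone. On geometries from B3LYP-D3(BJ)/def2-SVP throughout: electronic energies in the gas phase, with barriers from the reactant at its lowest located minimum. At B3LYP-D3(BJ)/def2-SVP this step's barrier is 59.1 kcal/mol, at ωB97M-V/def2-TZVP 61.1 kcal/mol: a move by +2.0 kcal/mol. Eight of ten of the 378 steps of its class computed alike show a move between +1.2 kcal/mol and +3.4 kcal/mol, with a median of +2.5 kcal/mol: this step lies inside that span. Add the class's median to a barrier at B3LYP-D3(BJ)/def2-SVP: in eight of ten or more of these steps the sum lay within 1.3 kcal/mol of the barrier at ωB97M-V/def2-TZVP; on a next step of the class allow for as much. Held against this step: the sum, 61.6 kcal/mol, lies 0.5 kcal/mol from the barrier at ωB97M-V/def2-TZVP, 61.1 kcal/mol: inside the allowance.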